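Which bonds have to be made and broken in `N[C:1](=O)[N:8](O)[C:7](O)=[O:9]>>N[C:1](=O)[O:9]/[C:7](O)=[N:8]/O`? You need C1-O9 made and N8-C1 broken. A carbon-oxygen bond forms, a carbon-nitrogen bond breaks, a carbon-nitrogen single bond becomes a double bond and a carbon-oxygen double bond becomes a single bond: this step and the other members of its class, steps that start from one molecule, taken from two public data sets and computed anew, share this pattern of bonds. Membership goes by the changing bonds and by which of them share an atom, not by what else the molecule bears; the largest member has 10 non-hydrogen atoms.

What is the starting molecule? It is an open chain with N8 at its centre, and neither a ring nor a formal charge stands in the drawing. N8 carries three groups: a hydroxyl group, the carbon C1 and the carbon C7. C1 bears an amino group and a doubly bonded oxygen, which makes it the carbon of a carbamoyl group. C7 bears a hydroxyl group and the doubly bonded O9, which makes it the carbon of a carboxyl group. How do C1 and O9 stand to each other as drawn? C1 is bonded to N8, and O9 is bonded to C7, which is bonded to N8 too, so C1 and O9 are three bonds apart. The carbamoyl group is the one that changes its partner atom, from N8 to O9. C7-O9 drops to a single bond and N8-C7 rises to a double bond. At the saddle point, the reacting atoms C1, O9, C7 and N8 form a ring of four atoms. What is new in the product? O9 now bridges C1 and C7, and N8 is left with C7 and its hydroxyl group.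

In this class one molecule passes through the saddle point; its barriers here are measured from the minimum at the reactant end of the path, at B3LYP-D3(BJ)/def2-SVP, on that level's own geometries and harmonic frequencies, the gas ideal at 1 atm, 298.15 K. From electronic to Gibbs free energy a barrier adds three changes: zero-point energy, thermal enthalpy, and entropy times minus the temperature. This step's barrier: 56.8 kcal/mol in electronic energy, 54.4 kcal/mol in free energy; the correction is -2.4 kcal/mol. A lone molecule gives up neither its translation nor much of its rotation on the way up, so the entropy term stays small: -0.7 kcal/mol. 111 steps of the class are counted: their median correction is -2.3 kcal/mol, and four of five run from -3.1 kcal/mol to -1.1 kcal/mol; this step's correction lies inside that range. With 2.3 kcal/mol taken off, the electronic barrier met the barrier in free energy within 1.2 kcal/mol in at least four of five counted steps; the same serves for a further step of the class. Tried on this step: 56.8 kcal/mol with 2.3 kcal/mol taken off comes to 54.5 kcal/mol; the calculation gives 54.4 kcal/mol: 0.1 kcal/mol off, inside the margin.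

How often such an estimate holds was counted on some computed cases of the class; for further cases it may hold less often.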